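Two reactions are compared here, and both are drawn in full: `CC[B:7](CC)[CH2:2][C:6](CC#N)=[O:9]>>CC[B:7](CC)[O:9][C:6](CC#N)=[CH2:2]` and `CC[B:7](CC)[CH2:2][C:6](c1ccoc1)=[O:9]>>CC[B:7](CC)[O:9][C:6](c1ccoc1)=[CH2:2]`. In each, boron B7 carries two ethyl groups and stands on the methylene carbon C2. C2 is bonded to the carbonyl carbon C6, and C6 bears the carbonyl oxygen O9. Along the step, B7-O9 forms and B7-C2 breaks. C2-C6 rises to a double bond and C6-O9 drops to a single bond. Boron moves from carbon to oxygen, and C2 ends as a terminal methylene in `C=C(CC#N)OB(CC)CC`.

One thing differs: the group on C6. In `CC[B:7](CC)[CH2:2][C:6](=[O:9])CC#N` that group is cyanomethyl, a saturated carbon bearing a cyano group, and in `CC[B:7](CC)[CH2:2][C:6](=[O:9])c1ccoc1` it is 3-furyl, a furan ring joined to C6 through a ring carbon. As drawn, C6 has the same three neighbours at both ends of the step. It stands next to both C2 and O9, the atoms between which boron passes. The change sits one bond away from each atom that trades a bond with B7.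

From the structures the forecaster reasoned that electron density would flow from C2 toward O9 at the transition state. It reasoned that negative charge would spread over the atoms from C2 to O9. The forecaster argued that the 3-furyl group would forfeit part of its conjugation with the carbonyl there, and that an electron-rich ring would be a poor partner for that charge. The forecaster thought that the cyano group would stabilise that charge through its inductive pull. The forecaster concluded that the cyanomethyl member would have the lower barrier, and that the gap between the two would be clear.

What follows is electronic energy at ωB97M-V/def2-TZVP on geometries from B3LYP-D3(BJ)/def2-SVP in the gas phase, with each barrier counted from the reactant at its lowest located minimum, wherever nothing else is named. The blind forecast that the cyanomethyl member would have the lower barrier does not hold: the barrier in electronic energy above the reactant at its lowest located minimum at ωB97M-V/def2-TZVP//B3LYP-D3(BJ)/def2-SVP in the gas phase for the cyanomethyl member, 13.3 kcal/mol, is higher than that for the 3-furyl member, 7.6 kcal/mol. On the size of the gap, the blind forecast of 2.0 kcal/mol for the gap by which the cyanomethyl member would lie below the other, both barriers taken in electronic energy above the reactant at its lowest located minimum at ωB97M-V/def2-TZVP//B3LYP-D3(BJ)/def2-SVP in the gas phase, came out 7.7 kcal/mol too large. Set side by side in the calculation, the barrier in electronic energy above the reactant at its lowest located minimum at ωB97M-V/def2-TZVP//B3LYP-D3(BJ)/def2-SVP in the gas phase of the cyanomethyl member lies 5.7 kcal/mol above that of the 3-furyl member.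

How far has each bond come at the saddle point, and what sits on the reacting atoms there? For these questions, the charges are IAO charges and the bond orders are of Wiberg's kind, in the IAO basis, at B3LYP-D3(BJ)/def2-SVP. The changed group stands on C6, and C2 is a neighbour of C6. The bond to ask about next is B7-C2. The share of its change in bond order that B7-C2 has made at the transition state of the cyanomethyl member, 38%, is smaller than that at the transition state of the 3-furyl member, 45%. At O9, the other neighbour of C6, B7-O9 has made 55% of its change in bond order at the transition state of the cyanomethyl member, and B7-O9 has made 60% of its change in bond order at the transition state of the 3-furyl member. Within each member, at the transition state of the cyanomethyl member, B7-O9 is further along than B7-C2, and at the transition state of the 3-furyl member, B7-C2 is less advanced than B7-O9. Along the path, the transition state is central in both members.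

What of the charges at the atoms that trade bonds? The two members are about the same in the charge on B7 and the charge on C2, all at the transition state. The oxygen end shows O9 with a charge of -0.35 e at the transition state of the cyanomethyl member and O9 with a charge of -0.37 e at the transition state of the 3-furyl member.

And where does the step end? For the two enol borinate products, the reaction energy in electronic energy between the reactant and the product, each at its lowest located minimum at ωB97M-V/def2-TZVP//B3LYP-D3(BJ)/def2-SVP in the gas phase for the 3-furyl member, -15.8 kcal/mol, and that for the cyanomethyl member, -14.9 kcal/mol, are about the same. Finally, with the energies of the geometry optimisations themselves, the barrier in electronic energy above the reactant at its lowest located minimum at B3LYP-D3(BJ)/def2-SVP in the gas phase for the 3-furyl member, 8.2 kcal/mol, is lower than that for the cyanomethyl member, 14.7 kcal/mol.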